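Read from the structures as drawn, `CC[C:2](CCC/[CH:9]=[CH:3]/[CH:6]=[CH2:1])=[CH2:5]>>CC[C@:2]12CCC[C@@H:9]1[CH:3]=[CH:6][CH2:1][CH2:5]2` has an ethyl group on C2, and a chain of three methylene groups joins C2 to C9. C1 and C5 are both methylene ends, while C3 and C6 are the inner carbons of the diene that runs from C9 to C1, each with one hydrogen. As drawn, from left to right, this step is an intramolecular Diels-Alder reaction. Two bonds form, C1-C5 and C9-C2. C1-C6, C3-C9 and C5-C2 each drop to a single bond, and C6-C3 rises to a double bond. The drawn product has a six-membered ring of C1, C5, C2, C9, C3 and C6, and the chain closes a five-membered ring on C2 and C9.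

The saddle point and the minima on both sides were optimised at B3LYP-D3(BJ)/def2-SVP, gas phase, and every other level here is a single point on those geometries. At the saddle point the ring fusion is trans. How high is the barrier at the geometry's own level, what reaction energy belongs to it, and how far do the numbers differ from level to level?

Energies are given in electronic energy at B3LYP-D3(BJ)/def2-SVP in the gas phase and a barrier is counted from the reactant at its lowest located minimum, unless something else is named. The calculation finds a 24.1 kcal/mol barrier above the reactant at its lowest located minimum, in electronic energy at B3LYP-D3(BJ)/def2-SVP in the gas phase and a reaction energy that comes to -28.1 kcal/mol between the reactant and the product, each at its lowest located minimum, in electronic energy at B3LYP-D3(BJ)/def2-SVP in the gas phase.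

Two single points come from the same family of functionals as the geometry's own level: B3LYP/6-31G(d) and B3LYP-D3(BJ)/def2-TZVP. The first of them yields a 32.4 kcal/mol barrier above the reactant at its lowest located minimum, in electronic energy at B3LYP/6-31G(d)//B3LYP-D3(BJ)/def2-SVP in the gas phase and a reaction energy that comes to -20.7 kcal/mol between the reactant and the product, each at its lowest located minimum, in electronic energy at B3LYP/6-31G(d)//B3LYP-D3(BJ)/def2-SVP in the gas phase. Set against B3LYP-D3(BJ)/def2-SVP, B3LYP/6-31G(d)//B3LYP-D3(BJ)/def2-SVP raises the barrier, counted from the reactant at its lowest located minimum, by 8.3 kcal/mol; both barriers are in electronic energy in the gas phase. The second of them yields a 27.1 kcal/mol barrier above the reactant at its lowest located minimum, in electronic energy at B3LYP-D3(BJ)/def2-TZVP//B3LYP-D3(BJ)/def2-SVP in the gas phase and a reaction energy that comes to -21.6 kcal/mol between the reactant and the product, each at its lowest located minimum, in electronic energy at B3LYP-D3(BJ)/def2-TZVP//B3LYP-D3(BJ)/def2-SVP in the gas phase. Set against B3LYP-D3(BJ)/def2-SVP, B3LYP-D3(BJ)/def2-TZVP//B3LYP-D3(BJ)/def2-SVP raises the barrier, counted from the reactant at its lowest located minimum, by 3.0 kcal/mol; both barriers are in electronic energy in the gas phase.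

A second pair comes next, from another family, each with its own basis set. The first of this pair yields a 25.4 kcal/mol barrier above the reactant at its lowest located minimum, in electronic energy at M06-2X/6-31G(d)//B3LYP-D3(BJ)/def2-SVP in the gas phase and a reaction energy that comes to -34.8 kcal/mol between the reactant and the product, each at its lowest located minimum, in electronic energy at M06-2X/6-31G(d)//B3LYP-D3(BJ)/def2-SVP in the gas phase. Set against B3LYP-D3(BJ)/def2-SVP, M06-2X/6-31G(d)//B3LYP-D3(BJ)/def2-SVP raises the barrier, counted from the reactant at its lowest located minimum, by 1.3 kcal/mol; both barriers are in electronic energy in the gas phase. The second of this pair yields a 28.2 kcal/mol barrier above the reactant at its lowest located minimum, in electronic energy at M06-2X/def2-TZVP//B3LYP-D3(BJ)/def2-SVP in the gas phase and a reaction energy that comes to -28.8 kcal/mol between the reactant and the product, each at its lowest located minimum, in electronic energy at M06-2X/def2-TZVP//B3LYP-D3(BJ)/def2-SVP in the gas phase. Set against B3LYP-D3(BJ)/def2-SVP, M06-2X/def2-TZVP//B3LYP-D3(BJ)/def2-SVP raises the barrier, counted from the reactant at its lowest located minimum, by 4.1 kcal/mol; both barriers are in electronic energy in the gas phase.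

One level remains, ωB97X-D/def2-SVP, which shares its basis set with the geometry's own level. There the same structures yield a 27.2 kcal/mol barrier above the reactant at its lowest located minimum, in electronic energy at ωB97X-D/def2-SVP//B3LYP-D3(BJ)/def2-SVP in the gas phase and a reaction energy that comes to -37.0 kcal/mol between the reactant and the product, each at its lowest located minimum, in electronic energy at ωB97X-D/def2-SVP//B3LYP-D3(BJ)/def2-SVP in the gas phase. Set against B3LYP-D3(BJ)/def2-SVP, ωB97X-D/def2-SVP//B3LYP-D3(BJ)/def2-SVP raises the barrier, counted from the reactant at its lowest located minimum, by 3.1 kcal/mol; both barriers are in electronic energy in the gas phase.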